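The forecaster could see the two drawn structures, `N[C:3](=[O:6])[C:9](=[O:7])[CH3:8]` and `N[C+:3]([OH:6])[C:9]([O-:7])=[CH2:8]`, and the list of bonds that change. No energy, no length and no geometry of the saddle point was visible to it.

What do the drawings alone say? H8 starts on the methyl carbon C8 and ends on the amide oxygen O6. C8-H8 breaks and O6-H8 forms. The product is drawn with a positive formal charge on C3 and a negative one on O7.

How high did the forecaster expect the barrier to be? The forecaster reasoned that H8 would have to travel through a cyclic arrangement of C8, C9, C3, O6 and itself, with the angle at the moving hydrogen bent away from the linear shape it thought best. The forecaster mistakenly judged the methyl bond to be unactivated (that C-H is in fact activated, being α to the ketone carbonyl), and it reasoned that separating charge without a surrounding medium would be costly. The forecaster concluded that the product should stand high over the reactant, and that all of this should push the barrier up.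

Where did the forecaster expect the saddle point to lie? The forecaster argued that a product so high in energy should give a transition state that looks like the product. H8 was expected to sit closer to O6 than to C8, with the breaking bond stretched beyond its normal length and the new bond close to made.

Now the calculation, beginning with the geometry. In the optimised reactant one finds C8-H8 measuring 1.10 Å at the reactant end of the path. At the saddle point the same bond appears as C8-H8 measuring 1.65 Å at the transition state. On this length, the forecast of 1.38 Å for C8-H8 is 0.27 Å shorter than the calculated value.

What of the new bond? The saddle point has O6-H8 measuring 1.12 Å, and the finished bond is O6-H8 measuring 0.97 Å at the product end of the path. The blind forecast of 1.22 Å for O6-H8 at the transition state is 0.10 Å longer than the calculated value and counts as a hit.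

How far have the two bonds come in their bond orders? A word on definitions: charges are IAO charges and bond orders are Wiberg bond orders in the IAO basis, at B3LYP-D3(BJ)/def2-SVP. By that count, C8-H8 has made 71% of its change in bond order at the transition state, and O6-H8 has made 66% of its change in bond order. Along the whole route, along the path C8-H8 and O6-H8 change together, and the path has a single stage. As to the place of the saddle point, the blind forecast that the transition state would be late holds: the saddle point is late.

How high is the climb? The convention comes in here: unless something else is named, an energy here is an electronic energy at M06-2X/def2-TZVP on geometries from B3LYP-D3(BJ)/def2-SVP in the gas phase, and a barrier is counted from the minimum at the reactant end of the path. The product end lies at a reaction energy of 40.1 kcal/mol in electronic energy between the minima at the two ends of the path at M06-2X/def2-TZVP//B3LYP-D3(BJ)/def2-SVP in the gas phase. For the climb itself the calculation gives a barrier of 48.4 kcal/mol in electronic energy above the minimum at the reactant end of the path at M06-2X/def2-TZVP//B3LYP-D3(BJ)/def2-SVP in the gas phase. Regarding that height, the blind forecast of 62.0 kcal/mol for the barrier in electronic energy above the minimum at the reactant end of the path at M06-2X/def2-TZVP//B3LYP-D3(BJ)/def2-SVP in the gas phase lies 13.6 kcal/mol over the calculated value.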